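Bonds to account for in `CC(=O)c1ccc(/[CH:2]=[CH:8]/[CH2:3][N:4]=[N+:7]=[N-:5])cc1>>CC(=O)c1ccc([C@H:2]([CH:8]=[CH2:3])[N:5]=[N+:7]=[N-:4])cc1`: N5-C2 has to form and N4-C3 has to break. As drawn, from left to right, this step is a [3,3]-sigmatropic shift of an allylic azide (Winstein rearrangement).

Reactant, read off the drawing: a benzene ring with two groups para to each other, an acetyl group on one side and on the other a three-carbon chain ending in an azide. The chain runs C2, C8, C3. C2 is attached to the ring and carries one hydrogen. C8 carries one hydrogen too, and C8-C2 is the double bond, drawn trans. C3 is a methylene carbon holding the azide through N4. The azide continues N4, N7, N5, with a formal plus charge on N7 in the middle and a formal minus charge on N5 at the end. So the line of atoms taking part is C2, C8, C3, N4, N7, N5, and the new bond joins the two ends of that line.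

In the carbon chain, C8-C2 drops to a single bond and C3-C8 rises to a double bond. The azide is drawn the same way on both sides, two double links in a row with the plus charge on N7; what differs is the end that is attached. In the product, N5 is the attached nitrogen and N4 is the terminal one, with the formal minus charge. C3 is now the methylene end of a vinyl group. C2 bears hydrogen, the ring, that vinyl group and the azide, four different groups, and it is drawn as a stereocentre with a defined configuration. The acetyl group and the ring take part in none of the bond changes.

Gas phase, electronic energies, barriers from the reactant at its lowest located minimum; the geometries come from B3LYP-D3(BJ)/def2-SVP. At B3LYP-D3(BJ)/def2-SVP this step's barrier is 25.7 kcal/mol, at ωB97M-V/def2-TZVP 28.2 kcal/mol: a move by +2.5 kcal/mol. In its class, 46 steps computed alike, the same change comes to +2.6 kcal/mol in the median and to between +2.3 kcal/mol and +3.3 kcal/mol in eight of ten: this step lies inside that span. A next step of this class computed alike: its barrier at B3LYP-D3(BJ)/def2-SVP plus the class's median, give or take 0.7 kcal/mol, is what to expect at ωB97M-V/def2-TZVP: it held in eight of ten or more of these steps. For this step too the sum came within the allowance: 28.3 kcal/mol, 0.1 kcal/mol from its barrier at ωB97M-V/def2-TZVP; with nothing added the two barriers lie 2.5 kcal/mol apart; this step is itself among the 46 steps counted.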